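Student: Looking only at `C/[CH:1]=[C:3](/N)[CH:5](N)[CH2:6][OH:2]`, how high a barrier and what kind of transition state would one foresee for the loss of formaldehyde, and what does the calculation give?

Tutor: Let us begin where the forecaster began. The forecaster thought at once of a fragmentation through a ring of six atoms, with the electrons expected to move round that ring in one sweep. That ring can be read off the drawing: C1, C3, C5, C6, O2 and H2. The whole change is `C/[CH:1]=[C:3](/N)[CH:5](N)[CH2:6][OH:2]>>C[CH2:1]/[C:3](N)=[CH:5]/N.[O:2]=[CH2:6]`. The hydroxyl hydrogen H2 leaves O2 as O2-H2 breaks. It arrives at the alkene carbon as C1-H2 forms. The link to the hydroxymethyl carbon goes as C5-C6 breaks. What remains is `CC/C(N)=C/N` beside `C=O`.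

Now the substituents. One amino group stands on C3 and another on C5. The forecaster reasoned that the amino group on C3 would push electron density toward C1, so that C1 should take up H2 readily as something like a proton. It reasoned that this would pull the hydrogen transfer forward relative to the carbon-carbon cleavage. Even so, the forecaster pictured the hydrogen roughly midway between O2 and C1, with the bond to oxygen expected to be stretched only in part. The forecaster argued that the amino group on C5 would steady positive character growing on C5 while the carbon-carbon bond lengthens. From that help it inferred that this bond should be well elongated at the saddle point. Weighing a hydrogen in mid-flight against a stretched carbon-carbon bond, the saddle point was expected to lie centrally between the two ends of the path.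

For the height, the forecaster reasoned that a homoallylic alcohol without such groups would face a high climb, because a strong carbon-carbon bond would have to break in concert with the bond from oxygen to hydrogen. It thought that the hydroxyl group would also have to reach over to the alkene. The forecaster assumed that the new carbonyl and the new bond from carbon to hydrogen would repay part of that cost. Both amino groups were expected to bring the barrier down from the value usual for such fragmentations.

So much for the reasoning from the drawing. Turn to the geometry. At the start, the calculation gives O2-H2 at 0.97 Å at the reactant end of the path and C5-C6 at 1.54 Å. The saddle point it finds has lengths of 1.20 Å for C1-H2 and 1.53 Å for O2-H2 and 1.75 Å for C5-C6 at the transition state. The vibration that carries the molecule over the top is a single imaginary frequency of 436i cm-1, and within it O2-H2 makes up 71% of the stretching of the three forming and breaking bonds in the imaginary mode.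

Lengths are one measure; how far each bond has changed is another, and a word on terms comes with it: the charges are IAO charges and the bond orders are of Wiberg's kind, in the IAO basis, at B3LYP-D3(BJ)/def2-SVP. For the hydrogen's departure, O2-H2 has covered 74% of the way to its product bond order at the transition state. For its arrival, C1-H2 has covered 70% of the way to its product bond order. For the carbon-carbon bond, C5-C6 has covered 29% of the way to its product bond order. As for the sequence, along the path O2-H2 and C1-H2 change together, and along the path C5-C6 lags behind O2-H2. Over the whole course, the path runs in one stage.

Only now do we need energies, and their convention: what follows is electronic energy at ωB97M-V/def2-TZVP on geometries from B3LYP-D3(BJ)/def2-SVP in the gas phase wherever nothing else is named, with each barrier counted from the minimum at the reactant end of the path. For the climb the calculation gives a barrier of 32.3 kcal/mol in electronic energy above the minimum at the reactant end of the path at ωB97M-V/def2-TZVP//B3LYP-D3(BJ)/def2-SVP in the gas phase. For the balance between the two ends it gives a reaction energy of 13.4 kcal/mol in electronic energy between the minima at the two ends of the path at ωB97M-V/def2-TZVP//B3LYP-D3(BJ)/def2-SVP in the gas phase.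

That leaves the verdicts, item by item. On the bond from oxygen to hydrogen: the blind forecast of 1.25 Å for O2-H2 at the transition state came out 0.28 Å too short. On the carbon-carbon bond: the forecast of 2.05 Å for C5-C6 came out 0.30 Å too long. On the place of the saddle point: the blind forecast that the transition state would be central holds: the saddle point is central. On the barrier: the blind forecast of 38.0 kcal/mol for the barrier in electronic energy above the minimum at the reactant end of the path at ωB97M-V/def2-TZVP//B3LYP-D3(BJ)/def2-SVP in the gas phase came out 5.7 kcal/mol too high.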